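I begin with what the two paths have in common. Here is the reaction, drawn as path 2 has it: `C[N:7]=[N+:8]=[N-:2].CCC[C:3]#[C:6]C>>CCC[c:3]1[n:7](C)[n:8][n:2][c:6]1C`. Both paths start from the one pair, `C[N:7]=[N+:8]=[N-:2]` and `CCC[C:3]#[C:6]C`. The azide has a chain of three nitrogens, N7, N8 and N2, and N7 carries the methyl group. In the alkyne, a triple bond joins C3 and C6. C3 carries the propyl chain and C6 carries a methyl group. Each carbon of the triple bond takes one nitrogen. Each end of the nitrogen chain takes one carbon. N8 stays in the middle and bonds to neither carbon. Two bonds form in each case, and no atom leaves. The product on either path is a ring of five atoms, three nitrogens and two carbons.

Now the fork. The nitrogen chain can meet the triple bond two ways round. On path 2, N7-C3 forms and N2-C6 forms. That gives `CCC[c:3]1[c:6](C)[n:2][n:8][n:7]1C`. I walk round its ring: C3, C6, N2, N8, N7, and back to C3. The methylated nitrogen stands next to the carbon with the propyl chain. On path 1, N7-C6 forms and N2-C3 forms. That gives `CCC[c:3]1[n:2][n:8][n:7](C)[c:6]1C`. Its ring runs C3, N2, N8, N7, C6, and back to C3. Here the methylated nitrogen stands next to the carbon with the methyl group. The atoms are the same on both sides of the fork. Only their placement differs.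

I have three questions. How far has each new bond come at the transition state? Do the two new bonds of a path move as a pair, or does one run ahead? What barrier does each path have from the shared start? I leave these open and take the paths one at a time.

Path 2 comes up now. At its transition state the reacting atoms form a ring of five atoms: N7, N8, N2, C6 and C3. I need a measure of progress, and I fix it here: bond orders are Wiberg bond orders in the IAO basis, at B3LYP-D3(BJ)/def2-SVP. In the computed structure, N7-C3 stands at 20% of its change in bond order at the transition state of path 2, and N2-C6 stands at 22% of its change in bond order. Which of this pair has come further? At the transition state of path 2, N2-C6 and N7-C3 are about equally far along.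

I turn to path 1, with the ends of the chain swapped. Its reacting atoms also form a ring of five atoms at the transition state. In the optimised structure, N7-C6 stands at 20% of its change in bond order at the transition state of path 1, and N2-C3 stands at 23% of its change in bond order. I put the same question to this pair. At the transition state of path 1, N2-C3 and N7-C6 are about equally far along. Where on the way to the product do these two structures stand? The transition state is early in both paths.

Now the heights. Unless something else is named, an energy here is an electronic energy at ωB97M-V/def2-TZVP on geometries from B3LYP-D3(BJ)/def2-SVP in the gas phase and a barrier is counted from the separated molecules. I set the two paths side by side from their common zero. In the calculation, the barrier in electronic energy above the separated molecules at ωB97M-V/def2-TZVP//B3LYP-D3(BJ)/def2-SVP in the gas phase on path 2, 21.4 kcal/mol, and that on path 1, 21.5 kcal/mol, are about the same. How wide is the gap? The barrier in electronic energy above the separated molecules at ωB97M-V/def2-TZVP//B3LYP-D3(BJ)/def2-SVP in the gas phase of path 1 and that of path 2 lie 0.1 kcal/mol apart, which counts as about the same. Can I name one path over the other? Path 2 and path 1 lie too close to name a winner.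

I compare the two transition states as wholes. The two paths are about the same in the mean share of their change in bond order that the two forming bonds have made and the synchronicity, all at the transition state. The difference I can still draw is the placement: N7 bonds to C3 on one path and to C6 on the other.

And the two products? The reaction energy in electronic energy between the separate, relaxed molecules of the two sides at ωB97M-V/def2-TZVP//B3LYP-D3(BJ)/def2-SVP in the gas phase on path 2, -74.2 kcal/mol, and that on path 1, -74.6 kcal/mol, are about the same.

One look remains. How do the barriers stand with the method that gave the geometries? The barrier in electronic energy above the separated molecules at B3LYP-D3(BJ)/def2-SVP in the gas phase on path 2, 15.7 kcal/mol, and that on path 1, 15.7 kcal/mol, are about the same.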